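The alcohol `COC[CH2:8][OH:6]` carries a methoxymethyl group on C8, the carbon that also bears O6 and H8. The alcohol `OCC(F)F` carries a difluoromethyl group on that same carbon. The partner in both reactions is the imine `[CH2:7]=[N:9]C(C)C`, with C7 doubly bonded to N9 and an isopropyl group on N9. For the methoxymethyl member the reaction as drawn is `COC[CH2:8][OH:6].CC(C)[N:9]=[CH2:7]>>COC[CH:8]=[O:6].CC(C)[NH:9][CH3:7]`. H8-C8 and O6-H6 break, H8-C7 and H6-N9 form, so H8 passes from C8 to C7 and H6 passes from O6 to N9. The group that varies sits directly on C8, an atom that loses a bond, and one atom away from O6.

From the structures alone, the forecaster reasoned that C8 would build up partial positive character at the transition state. It expected the fluorines of the difluoromethyl group to pull electron density from exactly that centre. It also expected them to destabilise the aldehyde being formed. The methoxymethyl group was thought to behave nearly like an ordinary alkyl group, which should stabilise positive character at C8. The forecaster concluded that the methoxymethyl member would have the lower barrier by a clear gap.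

Unless something else is named, barriers are counted from the separated molecules and given in electronic energy, in the gas phase, at ωB97M-V/def2-TZVP//B3LYP-D3(BJ)/def2-SVP. The blind forecast that the methoxymethyl member would have the lower barrier does not hold: the barrier in electronic energy above the separated molecules at ωB97M-V/def2-TZVP//B3LYP-D3(BJ)/def2-SVP in the gas phase for the difluoromethyl member, 28.2 kcal/mol, is lower than that for the methoxymethyl member, 29.9 kcal/mol. On the size of the gap, the blind forecast of 4.0 kcal/mol for the gap by which the methoxymethyl member would lie below the other, both barriers taken in electronic energy above the separated molecules at ωB97M-V/def2-TZVP//B3LYP-D3(BJ)/def2-SVP in the gas phase, came out 5.7 kcal/mol too large. The barrier in electronic energy above the separated molecules at ωB97M-V/def2-TZVP//B3LYP-D3(BJ)/def2-SVP in the gas phase of the difluoromethyl member lies 1.7 kcal/mol below that of the methoxymethyl member.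

What does each transition state look like, bond by bond? Bond orders are Wiberg bond orders in the IAO basis, at B3LYP-D3(BJ)/def2-SVP. The hydrogen on C8 is the place to begin, with H8 on its way to C7. The two members are about the same in the H8-C7 distance and the H8-C8 distance, all at the transition state. Within the methoxymethyl member, H8-C8 and H8-C7 are about equally far along at the transition state of the methoxymethyl member, and in the other, H8-C8 and H8-C7 are about equally far along at the transition state of the difluoromethyl member.

Beside C8 stands O6, and its hydrogen H6 is on the way to N9. O6-H6 at the transition state of the difluoromethyl member, 1.52 Å, is longer than that bond at the transition state of the methoxymethyl member, 1.38 Å. At the nitrogen end, H6-N9 at the transition state of the methoxymethyl member, 1.14 Å, is longer than that bond at the transition state of the difluoromethyl member, 1.09 Å. How do these two bonds compare within a member? O6-H6 and H6-N9 are about equally far along at the transition state of the methoxymethyl member, and O6-H6 and H6-N9 are about equally far along at the transition state of the difluoromethyl member. Against the bond from C8 to H8, O6-H6 is further along than H8-C8 at the transition state of the methoxymethyl member, and at the transition state of the difluoromethyl member, O6-H6 is further along than H8-C8.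

Where on the path do the two saddle points stand? The transition state is central in both members. On average the four forming and breaking bonds stand at 49% of their change in bond order at the transition state of the methoxymethyl member, and on average the four forming and breaking bonds stand at 54% of their change in bond order at the transition state of the difluoromethyl member. How evenly do the bonds change? The calculation assigns a synchronicity of 0.80 at the transition state of the methoxymethyl member and a synchronicity of 0.75 at the transition state of the difluoromethyl member.

Where does the step end? The reaction energy in electronic energy between the separate, relaxed molecules of the two sides at ωB97M-V/def2-TZVP//B3LYP-D3(BJ)/def2-SVP in the gas phase for the methoxymethyl member, -2.7 kcal/mol, is lower than that for the difluoromethyl member, 1.3 kcal/mol. Next comes a second pair of barriers: the barrier in electronic energy above the separated molecules at B3LYP-D3(BJ)/def2-SVP in the gas phase for the difluoromethyl member, 16.2 kcal/mol, is lower than that for the methoxymethyl member, 18.8 kcal/mol.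

Does the O6-H6 distance at the transition state go along with the barrier here?

In this pair the lower barrier in electronic energy above the separated molecules at ωB97M-V/def2-TZVP//B3LYP-D3(BJ)/def2-SVP in the gas phase goes with the longer O6-H6 distance at the transition state.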